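`[cH:9]1c(F)c(-c2cc(C(=O)NC3CC3)cc(F)c2C)c(F)c2n[n:6][c:3](-[c:2]3[c:7](cnc[cH:5]3)[Cl:1])[n:8]21`

The bond C3-C2 is the part that moves, joining a fused triazole ring to a chloropyridine ring.

`[cH:9]1c(F)c(-c2cc(C(=O)NC3CC3)cc(F)c2C)c(F)c2n[n:6][c:3](-[c:2]3[c:7](cnc[cH:5]3)[Cl:1])[n:8]21`

No bond forms or breaks: this is the passage of two linked aromatic rings through a common plane. Around C3-C2, N8 belongs to a fused ring, N6 is bare, C7 bears a chlorine and C5 bears a hydrogen. The carbon that bears H9 is bonded to N8, and its other ring neighbour carries a fluorine. A further benzene ring, with a methyl group, a fluorine and a cyclopropyl amide, hangs from the far edge of the fused system. A neural network potential named OrbMol v2 produced both geometries and energies. At the saddle point N8 faces C5 and N6 faces C7. A second flat form, N8 beside C7, was left out.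

Working from the drawing alone, the forecaster began with the arrangement in which the chlorine lay beside N6. That side looked the kinder one sterically, for N6 carried no hydrogen and the outer angles of the triazole ring splayed away, yet pressing the chlorine against the nitrogen lone pair still brought electron-rich regions into repulsion and carried a real cost. On the opposite side, the forecaster saw H5 running into H9 across a bay-like gap, with the neighbouring fluorine buttressing H9 and keeping it from bending away, though some in-plane splaying offered partial relief. Conjugation between the electron-poor rings seemed weak, and the flat form appeared to win back only a little stabilisation against these costs. The forecaster therefore reasoned that the minimum had to be strongly twisted, with the chlorine and the peri hydrogen together pushing the rings well apart. It still stopped short of perpendicular, as some overlap between the rings stayed favourable. The barrier was judged moderate, the sum of both contacts less the conjugation regained.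

The calculation follows the path from one minimum to the other. The twist of one ring against the other goes from about 60° in the first minimum to 0° at the saddle point and to about 60° in the second minimum. The guess of 60° for the twist at the start met the computed value. The angle N8-C3-C2 passes from 123° in the first minimum to 128° in the transition state and to 123° in the second minimum. At the transition state the torsion N8-C3-C2-C7 comes to 180°. The contacts on each flank of the moving bond read as follows. At the transition state, where N8 meets C5, H9···H5 is down to 1.73 Å. Where N6 passes C7, the nearest approach is N6···Cl1 at 2.88 Å. The potential approximates ωB97M-V/def2-TZVPD. C3-C2 keeps the value 1.47 Å from start to end. Values are gas-phase electronic energy, counted from the starting minimum. The turn costs a barrier of 7.0 kcal/mol. A single initial conformer underlies the barrier. The end lies at 0.0 kcal/mol against the start, which counts as level. For the barrier the guess, 7.0 kcal/mol, equals what was computed.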